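`CSc1ccc([N:7]=[N+:4]=[N-:8])cc1.N#C[C:3](C#N)=[CH2:9]>>CSc1ccc([N:7]2[N:4]=[N:8][C:3](C#N)(C#N)[CH2:9]2)cc1`

`CC[N:7]=[N+:4]=[N-:8].N#C[C:3](C#N)=[CH2:9]>>CC[N:7]1[N:4]=[N:8][C:3](C#N)(C#N)[CH2:9]1`

Taken from left to right as drawn, each of the two reactions is a 1,3-dipolar cycloaddition of an azide to an alkene.

One change separates the two drawings: the group on N7 is a 4-(methylthio)phenyl group in the 4-(methylthio)phenyl member and an ethyl group in the ethyl member. Left-hand side of each member: an organic azide, with the nitrogen chain N7, N4, N8, plus the same alkene, which has two cyano groups on C3 and a methylene end at C9. Right-hand side of each member: one molecule, built on a five-membered ring of N7, N4, N8, C3 and C9.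

New on the right-hand side are N7-C9 and N8-C3, so the two end nitrogens of the azide are now bonded to the two alkene carbons. C9-C3 drops to a single bond. As drawn, N7-N4 drops to a single bond too. The plus charge on N4 and the minus charge on N8 of the left-hand drawing are gone.

The changed group sits directly on N7 on both sides, an atom whose bonds change: on the left it is on an end nitrogen of the azide, on the right on a ring nitrogen next to C9 and N4. In the 4-(methylthio)phenyl member, a carbon of the benzene ring is bonded to N7, and the methylthio group stands at the opposite ring position, further off. In the ethyl member, the methylene carbon of the ethyl group is bonded to N7.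

Right-hand side less left-hand side, taken between the separate, relaxed molecules of the two sides: that is either member's reaction energy; the same structures, those optimised at B3LYP-D3(BJ)/def2-SVP, are used at both levels; reaction energies are ranked with their signs, the more negative being the lower, and not ranked at 1.0 kcal/mol or less apart; gas phase and electronic energy are common to the four reaction energies.

The reaction energies at B3LYP-D3(BJ)/def2-SVP are -16.8 kcal/mol (the 4-(methylthio)phenyl member) and -18.7 kcal/mol (the ethyl member): the ethyl member is lower in reaction energy by 1.9 kcal/mol.

The 4-(methylthio)phenyl member has a reaction energy of -20.7 kcal/mol at ωB97M-V/def2-TZVP, the ethyl member one of -22.7 kcal/mol: the ethyl member is lower in reaction energy by 2.0 kcal/mol.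

The ethyl member's reaction energy less the 4-(methylthio)phenyl member's equals the energy of an exchange on paper, in which the ethyl member's reaction runs forwards and the 4-(methylthio)phenyl member's backwards.

The shifts from B3LYP-D3(BJ)/def2-SVP to ωB97M-V/def2-TZVP are -3.9 kcal/mol (the 4-(methylthio)phenyl member) and -4.0 kcal/mol (the ethyl member); with its sign, the difference is -1.9 kcal/mol before and -2.0 kcal/mol after the change, 0.1 kcal/mol apart.

For 837 counted pairs from 758 reactions of the class, one reaction energy shifts by 2.8 kcal/mol and a pair's difference by 0.4 kcal/mol (median sizes); in eight pairs out of ten the difference changes by 1.0 kcal/mol at most; 574 pairs can be ranked at B3LYP-D3(BJ)/def2-SVP, and at ωB97M-V/def2-TZVP the ranking is unchanged in 482, reversed in 3 and lost, as too close, in 89; the pairs counted for the class include this pair.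

Given a further pair from this class, carry the difference at B3LYP-D3(BJ)/def2-SVP over unchanged; eight times out of ten the difference at ωB97M-V/def2-TZVP lies within 1.0 kcal/mol of that; of the 574 ranked pairs the ranking survives in 482; for a single reaction energy the median shift is 2.8 kcal/mol: at least twice a difference's 0.4 kcal/mol; agreement between the two settings is counted; the accuracy of either level is a separate matter.

The rule, applied to this pair, misses by 0.1 kcal/mol, within the 1.0 kcal/mol allowed; the ethyl member stays the lower member, at B3LYP-D3(BJ)/def2-SVP and at ωB97M-V/def2-TZVP.

How often such an estimate holds was counted on some computed cases of the class; for further cases it may hold less often.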